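Picture the forecaster looking at `N#C[C@@H:3]([CH3:6])[CH2:4][CH2:1]O` for the first time. The forecaster thought at once of a ring of six reacting atoms running from H6 through C6, C3, C4 and C1 to H1. You can read the bookkeeping off the drawn reaction yourself, `N#C[C@@H:3]([CH3:6])[CH2:4][CH2:1]O>>N#C[CH:3]=[CH2:6].O[CH:1]=[CH2:4].[H][H]`. H6-H1 forms. C6-H6 breaks, C3-C4 breaks and C1-H1 breaks. The fragments left over are `[CH2:6]=[CH:3]C#N`, `[CH2:4]=[CH:1]O` and `[H][H]`. The cyano group stands on C3 and the hydroxyl group stands on C1.

How costly should that be? The forecaster reasoned that three strong bonds would have to be given up at once. It reasoned that the return would be only one bond between the two hydrogens and two pi bonds, so the products should lie above the reactant. The forecaster expected the cyano group to conjugate with the double bond growing next to it. It expected the oxygen lone pair to help the other new double bond in the same way. Both groups were expected to take something off the cost, but the forecaster thought that they could not change its basic size.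

Where should the saddle point lie? The forecaster argued that a climb ending above its start should have a transition state that looks like the products. The two bonds from carbon to hydrogen were expected to be stretched there. Which of the two hydrogens should have moved the shorter way? The forecaster guessed the one on C1, since it mistakenly thought that donation from oxygen would keep that bond strong for longer, when such donation in fact weakens an adjacent C-H bond. So the hydrogen of the methyl group was expected to be the further removed from its carbon.

Now to what the calculation gives, geometry before energy. You start from C6-H6 at 1.10 Å at the reactant end of the path, C3-C4 at 1.55 Å and C1-H1 at 1.11 Å. At the top of the path the calculation finds 0.91 Å for H6-H1 and 1.51 Å for C6-H6 and 2.40 Å for C3-C4 and 1.59 Å for C1-H1 at the transition state. For the hydrogen molecule that leaves, it gives H6-H1 at 0.76 Å at the product end of the path.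

How far has each bond changed by then? One convention is needed for that: by bond order is meant the Wiberg bond order in the IAO basis, by charge the IAO charge, at B3LYP-D3(BJ)/def2-SVP. The calculation then says that C6-H6 stands at 63% of its change in bond order at the transition state and that C1-H1 stands at 68% of its change in bond order. For the central carbon-carbon bond, C3-C4 stands at 69% of its change in bond order, and for the new bond between the hydrogens, H6-H1 stands at 56% of its change in bond order. Over the whole set, on average the four forming and breaking bonds stand at 64% of their change in bond order. The calculation also gives a synchronicity of 0.95 at the transition state, and the path has a single stage. As for the two hydrogens on their way out, along the path C1-H1 and C6-H6 change together.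

What about the two bonds that are drawn as double in the products? The calculation assigns a bond order of 1.47 for C6-C3 at the transition state and a bond order of 1.51 for C4-C1.

Now the energies, and a word on how they are counted: what follows is electronic energy at ωB97M-V/def2-TZVP on geometries from B3LYP-D3(BJ)/def2-SVP in the gas phase wherever nothing else is named, with each barrier counted from the minimum at the reactant end of the path. The two ends of the path are separated by a reaction energy of 56.2 kcal/mol in electronic energy between the minima at the two ends of the path at ωB97M-V/def2-TZVP//B3LYP-D3(BJ)/def2-SVP in the gas phase. And how high is the saddle point? According to the calculation, the same saddle point gives a barrier in electronic energy above the minimum at the reactant end of the path in the gas phase of 87.3 kcal/mol at B3LYP-D3(BJ)/def2-SVP, 95.6 kcal/mol at M06-2X/def2-TZVP and 96.7 kcal/mol at ωB97M-V/def2-TZVP.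

That leaves the guesses, one at a time. On the height of the climb, the blind forecast of 68.0 kcal/mol for the barrier in electronic energy above the minimum at the reactant end of the path at ωB97M-V/def2-TZVP//B3LYP-D3(BJ)/def2-SVP in the gas phase came out 28.7 kcal/mol too low. On the place of the saddle point along the path, the blind forecast that the transition state would be late holds: the saddle point is late. On the methyl hydrogen, the blind forecast of 1.50 Å for C6-H6 at the transition state came out 0.01 Å too short, which counts as a hit. On the hydrogen next to the hydroxyl group, the forecast of 1.42 Å for C1-H1 came out 0.17 Å too short. So the guess that the methyl hydrogen would be the further removed from its carbon does not hold.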